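Notes to self on the allyl sulfoxide step, `CC[S@@:9]([CH2:1][CH:7]=[CH2:5])=[O:3]>>CC[S:9][O:3][CH2:5][CH:7]=[CH2:1]`.

Start with what is drawn. In `[CH2:5]=[CH:7][CH2:1][S@@:9](=[O:3])CC` the sulfur S9 carries three things: an ethyl group, the oxygen O3, and the allyl chain through its methylene carbon C1. C1 is joined to C7, and C7 is double-bonded to the terminal methylene C5. Neither end of the allyl chain bears anything but hydrogen. In `[CH2:1]=[CH:7][CH2:5][O:3][S:9]CC` the oxygen sits between S9 and C5. So C5-O3 forms, C1-S9 breaks, C7-C1 rises to a double bond, and C5-C7 and S9-O3 each drop to a single bond. The reacting atoms S9, O3, C5, C7 and C1 close a ring of five atoms at the transition state.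

What would one guess from the structures alone? The forecaster reasoned that the plain allyl and ethyl groups should give no extra help, and it expected an ordinary barrier for this kind of shift. The forecaster expected C1-S9 to be stretched a good deal at the saddle point. It thought that C5-O3 should still be long there, since to the forecaster the sulfoxide oxygen was a weak nucleophile toward an unactivated alkene end. The forecaster argued that such a stretch would cost the breaking bond a greater share of its bond order than the forming bond would have won, so breaking should be further along than making.

Now the geometry. The calculation gives 2.07 Å for C5-O3 and 2.46 Å for C1-S9 at the transition state. On the forming bond, the forecast of 2.00 Å for C5-O3 came out 0.07 Å too short, which counts as a hit. On the breaking bond, the forecast of 2.30 Å for C1-S9 came out 0.16 Å too short.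

How far has each bond come? A convention for this: the bond orders are of Wiberg's kind, in the IAO basis and the charges are IAO charges, at B3LYP-D3(BJ)/def2-SVP. By that count, C1-S9 has covered 55% of the way to its product bond order at the transition state, and C5-O3 has covered 36% of the way to its product bond order. On the comparison of the two: the blind forecast that C1-S9 would be further along than C5-O3 at the transition state holds: at the transition state, C1-S9 is further along than C5-O3. What about the allyl backbone? The calculation gives C7-C1 with a bond order of 1.47 at the transition state and C5-C7 with a bond order of 1.47. As for where the saddle point lies, the transition state is central.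

How high is it? Convention for the energies: what follows is free energy (low modes after Grimme, 1 atm) at ωB97M-V/def2-TZVP on geometries from B3LYP-D3(BJ)/def2-SVP in the gas phase wherever nothing else is named, with each barrier counted from the reactant at its lowest located minimum. The calculation gives a barrier of 26.6 kcal/mol in free energy (low modes after Grimme, 1 atm) above the reactant at its lowest located minimum at ωB97M-V/def2-TZVP//B3LYP-D3(BJ)/def2-SVP in the gas phase. On the height: the blind forecast of 23.0 kcal/mol for the barrier in free energy (low modes after Grimme, 1 atm) above the reactant at its lowest located minimum at ωB97M-V/def2-TZVP//B3LYP-D3(BJ)/def2-SVP in the gas phase came out 3.6 kcal/mol too low. Where does the step end? The calculation gives a reaction energy of 2.1 kcal/mol in free energy (low modes after Grimme, 1 atm) between the separate, relaxed molecules of the two sides at ωB97M-V/def2-TZVP//B3LYP-D3(BJ)/def2-SVP in the gas phase.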